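Draw the reaction first: `Br[c:1]1o[cH:6][cH:3][cH:7]1.COC(OC)[CH:4]=[O:8]>>COC(OC)[C@@H:4]1[C@:1]2(Br)O[C@@H:6]([CH:3]=[CH:7]2)[O:8]1`. The furan `Br[c:1]1[cH:7][cH:3][cH:6]o1` carries its bromine on C1, and C6 is the other carbon next to the ring oxygen. The aldehyde `COC([CH:4]=[O:8])OC` has its dimethoxymethyl group on C4, the carbonyl carbon. Two bonds form, C1-C4 and C6-O8, and the product is the bridged acetal `COC(OC)[C@H:4]1[O:8][C@@H:6]2[CH:3]=[CH:7][C@@:1]1(Br)O2`. In that product C4-O8 drops to a single bond, C1-C7 and C3-C6 each drop to a single bond, and C7-C3 rises to a double bond.

The second reaction swaps one group. Its aldehyde is `[O:8]=[CH:4]C(F)F`, with difluoromethyl on C4 and the furan untouched. The change therefore sits directly on an atom that gains a bond.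

The forecaster reasoned that the furan would donate electron density into the carbonyl. It argued that two fluorines would pull density away from C4 and make it a better partner. The two oxygens of the dimethoxymethyl group should withdraw much more weakly, and its methoxy arms should get in the way. The forecaster expected the difluoromethyl member to have the lower barrier, and it guessed a figure for the gap.

The setting, unless another is named: electronic energy, ωB97M-V/def2-TZVP//B3LYP-D3(BJ)/def2-SVP, the gas phase, with a barrier measured from the separated molecules. On the order of the two members, the blind forecast that the difluoromethyl member would have the lower barrier holds: the barrier in electronic energy above the separated molecules at ωB97M-V/def2-TZVP//B3LYP-D3(BJ)/def2-SVP in the gas phase for the difluoromethyl member, 20.6 kcal/mol, is lower than that for the dimethoxymethyl member, 21.9 kcal/mol. The blind forecast of 3.0 kcal/mol for the gap by which the difluoromethyl member would lie below the other, both barriers taken in electronic energy above the separated molecules at ωB97M-V/def2-TZVP//B3LYP-D3(BJ)/def2-SVP in the gas phase, came out 1.7 kcal/mol too large, which counts as a hit. Set side by side, the barrier in electronic energy above the separated molecules at ωB97M-V/def2-TZVP//B3LYP-D3(BJ)/def2-SVP in the gas phase of the dimethoxymethyl member lies 1.3 kcal/mol above that of the difluoromethyl member.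

Now look at the transition states. Each has a ring of six reacting atoms, and each is exo. The bond to ask about next is C1-C4, at the carbon that bears the group, and then C6-O8. By bond order is meant the Wiberg bond order in the IAO basis, at B3LYP-D3(BJ)/def2-SVP. The two members are about the same in the C1-C4 distance, the C6-O8 distance, the share of its change in bond order that C1-C4 has made and the share of its change in bond order that C6-O8 has made, all at the transition state. Along the path, the transition state is central in both members. At the end of the step, the reaction energy in electronic energy between the separate, relaxed molecules of the two sides at ωB97M-V/def2-TZVP//B3LYP-D3(BJ)/def2-SVP in the gas phase for the dimethoxymethyl member, -3.7 kcal/mol, is higher than that for the difluoromethyl member, -4.8 kcal/mol. Finally, with the method that supplied the geometries, the barrier in electronic energy above the separated molecules at B3LYP-D3(BJ)/def2-SVP in the gas phase for the dimethoxymethyl member, 20.1 kcal/mol, is higher than that for the difluoromethyl member, 18.3 kcal/mol.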